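Look at the bonds to be made in `C=C/[CH:1]=[N+:7](/C)[O-:9].C/[CH:5]=[N:8]/C>>C=C[C@H:1]1[N:7](C)[O:9][N:8](C)[C@@H:5]1C`: C1-C5 forms and O9-N8 forms. C1-N7 drops to a single bond, and C5-N8 drops to a single bond. Read round the product, the atoms C1, N7, O9, N8 and C5 make a five-membered ring, with a methyl group on each ring nitrogen, a methyl group on C5 and the vinyl group on C1. In the drawn reactant N7 carries the plus charge and O9 the minus charge, and the product is drawn neutral. As drawn, from left to right, this step is a 1,3-dipolar cycloaddition of a nitrone to an imine. This way round is computed here as a rival to the other one; whether partners of these two kinds take it in an experiment is not said here.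

The saddle point between these two ends is the endo one, with the methyl group on C5 pointing to the side of N7. How high does it stand? From what starting point is that height counted? Does the height stay put when the method changes, and when a solvent comes in? And where does the step end up?

Any height needs its terms: unless something else is named, an energy here is an electronic energy at ωB97M-V/def2-TZVP on geometries from B3LYP-D3(BJ)/def2-SVP in the gas phase, and a barrier is counted from the separated molecules. On those terms the calculation finds a 29.2 kcal/mol barrier in electronic energy above the separated molecules at ωB97M-V/def2-TZVP//B3LYP-D3(BJ)/def2-SVP in the gas phase.

Before reacting, the two partners can also meet, and that gives the count a second starting point. From there the same saddle point carries a 35.5 kcal/mol barrier in electronic energy above the complex of the two partners at ωB97M-V/def2-TZVP//B3LYP-D3(BJ)/def2-SVP in the gas phase. The distance between the two starting points can also be read with the method that made the geometries. Counted from the complex of the two partners the barrier in electronic energy at B3LYP-D3(BJ)/def2-SVP in the gas phase is 9.2 kcal/mol higher than counted from the separated molecules. One caution: in a basis of this size each partner borrows the other's basis functions once the two are close, which lowers the complex and the transition state by a few kcal/mol against the separated molecules (basis-set superposition).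

Now keep the structures and change the method. Side by side, the barrier in electronic energy above the separated molecules in the gas phase, always with the saddle point and the minima on both sides as optimised at B3LYP-D3(BJ)/def2-SVP, comes to 24.9 kcal/mol at B3LYP-D3(BJ)/def2-SVP, 28.5 kcal/mol at ωB97X-D/6-311+G(d,p), 25.2 kcal/mol at ωB97X-D/def2-SVP and 29.2 kcal/mol at ωB97M-V/def2-TZVP. Set against the method behind the geometries, going from B3LYP-D3(BJ)/def2-SVP to ωB97X-D/6-311+G(d,p)//B3LYP-D3(BJ)/def2-SVP, in electronic energy in the gas phase, raises the barrier, counted from the separated molecules, by 3.6 kcal/mol. On the same comparison, going from B3LYP-D3(BJ)/def2-SVP to ωB97X-D/def2-SVP//B3LYP-D3(BJ)/def2-SVP, in electronic energy in the gas phase, moves the barrier, counted from the separated molecules, by 0.3 kcal/mol, which counts as about the same.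

Two continuum solvents close this part, each in two models. For the first solvent, going from the gas phase to a conductor-like polarizable continuum model of acetonitrile at B3LYP-D3(BJ)/def2-SVP, in electronic energy, raises the barrier, counted from the separated molecules, by 2.9 kcal/mol, and going from the gas phase to the SMD (solvation model based on density) continuum model of acetonitrile at B3LYP-D3(BJ)/def2-SVP, in electronic energy, raises the barrier, counted from the separated molecules, by 2.4 kcal/mol. For the other solvent, going from the gas phase to a conductor-like polarizable continuum model of toluene at B3LYP-D3(BJ)/def2-SVP, in electronic energy, raises the barrier, counted from the separated molecules, by 1.6 kcal/mol, and going from the gas phase to the SMD (solvation model based on density) continuum model of toluene at B3LYP-D3(BJ)/def2-SVP, in electronic energy, raises the barrier, counted from the separated molecules, by 1.9 kcal/mol.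

That leaves the ring itself, and where the step lands. The path shows a reaction energy of 20.1 kcal/mol in electronic energy between the minima at the two ends of the path at B3LYP-D3(BJ)/def2-SVP in the gas phase. The step has a reaction energy of 10.6 kcal/mol in electronic energy between the minima at the two ends of the path at ωB97M-V/def2-TZVP//B3LYP-D3(BJ)/def2-SVP in the gas phase.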